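The bonds to be made and broken can be read off the drawing: `Br[C:4]([CH:8]=[CH2:5])=[CH2:1].O=C1CC[CH:7]=[C:2]1Br>>O=C1CC[C@@H:7]2[CH2:5][CH:8]=[C:4](Br)[CH2:1][C@:2]12Br`. The step drawn here, read from left to right, is a Diels-Alder reaction. Two new carbon-carbon bonds have to be made, C5-C7 and C1-C2, and no bond has to be broken outright. Three double bonds give way: C4-C1 drops to a single bond, C5-C8 drops to a single bond, and C7-C2 drops to a single bond. C8-C4, the single bond in the middle of the diene, rises to a double bond. The diene `[CH2:5]=[CH:8][C:4](=[CH2:1])Br` is a chain of four carbons, C1, C4, C8 and C5, with a bromine on C4; its ends, C1 and C5, are methylene groups. The dienophile `O=C1CC[CH:7]=[C:2]1Br` is a cyclopentenone, a ring of five carbons with a ketone. Its double bond is C7-C2: C2 bears a bromine and is joined to the carbonyl carbon, while C7 bears one hydrogen and is joined to a ring methylene. At the saddle point the reacting atoms form a ring of six, and the arrangement is endo. In the product `O=C1CC[C@@H:7]2[CH2:5][CH:8]=[C:4](Br)[CH2:1][C@:2]12Br` a new ring of six carbons shares C7-C2 with the ring of five, and C2 now bears its bromine, the carbonyl carbon, C7 and C1. Measured from the separated molecules, the two barriers share one level, B3LYP-D3(BJ)/def2-SVP in the gas phase, which also gave geometries and harmonic frequencies; in this class two molecules meet at the saddle point. The zero-point energy is the vibrational energy left at absolute zero; the saddle point's share less the starting point's is added to the electronic barrier. This step's barrier: 12.0 kcal/mol in electronic energy, 13.8 kcal/mol with zero-point energy; the correction is +1.8 kcal/mol. 3,922 steps counted for the class: a median correction of +1.7 kcal/mol, four in five between +1.3 kcal/mol and +2.1 kcal/mol; this step's correction lies inside that range. With 1.7 kcal/mol added, the electronic barrier met the barrier with zero-point energy within 0.4 kcal/mol in at least four of five counted steps; the same serves for a further step of the class. Here: 12.0 kcal/mol plus 1.7 kcal/mol makes 13.7 kcal/mol, against 13.8 kcal/mol computed: 0.1 kcal/mol apart, inside the margin.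

How often such an estimate holds was counted on some computed cases of the class; for further cases it may hold less often.

B3LYP-D3(BJ)/def2-SVP puts this step's electronic barrier too low: on the same geometries ωB97M-V/def2-TZVP gives 19.5 kcal/mol.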